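`COC(=O)[c:5]1c(=O)o[cH:4][cH:7][cH:1]1.CS[C:6](C)=[CH2:9]`

C5-C6 and C4-C9 are the two bonds you have to make in this reaction: `COC(=O)[c:5]1c(=O)o[cH:4][cH:7][cH:1]1.CS[C:6](C)=[CH2:9]>>COC(=O)[C@:5]12C(=O)O[C@H:4]([CH:7]=[CH:1]1)[CH2:9][C@:6]2(C)SC`.

As drawn, from left to right, this step is a Diels-Alder reaction of a 2-pyrone with an alkene.

What are you looking at on the left? The pyrone is a six-membered ring of C5, C1, C7, C4, one ring oxygen and one carbonyl carbon. Which of its atoms react at the new bonds? C4 and C5 do, and the ring oxygen and the carbonyl carbon link them on one side. C4 bears that oxygen and one hydrogen; C5 bears that carbonyl carbon and a methyl ester group. C1 and C7 lie between them on the other side, each with one hydrogen, and you can draw the ring with double bonds at C5-C1 and C7-C4. And the alkene? C6 bears a methyl group and a methylsulfanyl group, and C9 is the methylene end, joined to C6 by a double bond.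

Which end goes where? C6 binds to C5, and C9 binds to C4. C5-C1 and C7-C4 each drop to a single bond, C1-C7 rises to a double bond, and C6-C9 drops to a single bond.

What is new in the product? You now have a six-membered carbon ring through C5, C1, C7, C4, C9 and C6, bridged across C4 and C5 by the lactone unit. C5 now bears four carbons, C4 bears C9 with its oxygen, and C6 bears C5, C9, methyl and sulfur.

Both barriers count from the separated molecules, at B3LYP-D3(BJ)/def2-SVP in the gas phase, with geometries and harmonic frequencies of that level; in this class two molecules meet at the saddle point.

Zero-point energy is what a molecule's vibrations keep at absolute zero; a barrier takes in its change from starting point to saddle point.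

For this step the calculation gives 6.1 kcal/mol in electronic energy and 7.6 kcal/mol with zero-point energy: its correction is +1.5 kcal/mol.

180 steps counted for the class: a median correction of +1.5 kcal/mol, four in five between +1.3 kcal/mol and +1.7 kcal/mol; this step's correction lies inside that range.

On a further step of the class add 1.5 kcal/mol to the electronic barrier and keep a margin of 0.2 kcal/mol: that held in at least four of five counted steps.

On this step the rule predicts 7.6 kcal/mol, the calculation finds 7.6 kcal/mol, 0.0 kcal/mol away, inside the margin. B3LYP-D3(BJ)/def2-SVP puts this step's electronic barrier too low: on the same geometries ωB97M-V/def2-TZVP gives 13.3 kcal/mol.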